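How much of the new ring actually exists at the saddle point?

Start from the drawing: `C[C:8](C)=[N+:3]=[N-:2].Fc1ccc([C:1](c2ccccc2)=[S:7])cc1>>C[C:8]1(C)[N:3]=[N:2][C@:1](c2ccccc2)(c2ccc(F)cc2)[S:7]1`.

As drawn, from left to right, this step is a 1,3-dipolar cycloaddition of a diazo compound to a thiocarbonyl group.

The other way round in which these two partners could join is not computed here, so this calculation says nothing on which way round is preferred.

To keep the names straight, partner A is `C[C:8](C)=[N+:3]=[N-:2]`, which bears N2, N3 and C8, and partner B is `Fc1ccc([C:1](=[S:7])c2ccccc2)cc1`, which bears C1 and S7.

Now read the atoms. C8 carries two methyl groups and is double-bonded to N3, and N3 is bound to N2 at the end of the chain. The formal charges are plus on N3 and minus on N2. C1 carries a phenyl ring and a fluorophenyl ring and is double-bonded to S7. The product is a five-membered ring holding one sulfur and two nitrogens, and its two ring carbons are the ones that carried the substituents all along.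

Two bonds form: C8-S7 and N2-C1. C8-N3 drops to a single bond, and so does S7-C1.

That leaves a list of things to settle. Do the changes happen in one stage, or does the path pause somewhere? How long are the new bonds at the saddle point, and how far has each come? Which partner gives electrons? How high is the barrier, and where does the step end?

Take the path and the geometry together. In the calculation, along the path the bonds change in one stage. The saddle point has C8-S7 at 2.40 Å and N2-C1 at 2.31 Å at the transition state, and it carries a single imaginary frequency of 291i cm-1. For scale, the ring in the product has C8-S7 measuring 1.86 Å at the product end of the path and N2-C1 measuring 1.51 Å. Looking at the motion itself, C8-S7 makes up 48% of the stretching of the two forming bonds in the imaginary mode, and N2-C1 makes up 52% of the stretching of the two forming bonds in the imaginary mode.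

Next, bonding, where the definitions matter: the charges are IAO charges and the bond orders are of Wiberg's kind, in the IAO basis, at B3LYP-D3(BJ)/def2-SVP. Of the new bonds, the bond order of C8-S7 at the transition state, 0.35, is larger than that of N2-C1, 0.27. Counted as progress, C8-S7 stands at 38% of its change in bond order at the transition state, and N2-C1 stands at 28% of its change in bond order. The two forming bonds have made 33% of their change in bond order on average, and the computed structure has a synchronicity of 0.86 at the transition state. The two old bonds at this point show a bond order of 1.26 for C8-N3 at the transition state and a bond order of 1.44 for S7-C1. On the question of where the structure lies along the path, the saddle point is early.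

Now the electrons. For the frontier orbitals, the gap from the HOMO of partner B to the LUMO of partner A at B3LYP-D3(BJ)/def2-SVP, 4.8 eV, is larger than the gap from the HOMO of partner A to the LUMO of partner B at B3LYP-D3(BJ)/def2-SVP, 2.7 eV. On partner A, the charges begin with N2 with a charge of -0.20 e at the reactant end of the path and C8 with a charge of -0.05 e. At the saddle point those atoms show N2 with a charge of -0.09 e at the transition state and C8 with a charge of 0.06 e. Partner B has C1 with a charge of -0.04 e at the reactant end of the path, then C1 with a charge of -0.11 e at the transition state. Its other reacting atom gives S7 with a charge of -0.12 e at the reactant end of the path, then S7 with a charge of -0.10 e at the transition state.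

So how high is the climb? Unless something else is named, an energy here is an electronic energy at ωB97M-V/def2-TZVP on geometries from B3LYP-D3(BJ)/def2-SVP in the gas phase, and a barrier is counted from the complex of the two partners. Checking this across functionals, on the geometries optimised at B3LYP-D3(BJ)/def2-SVP, the saddle point's and those of the minima on both sides, the barrier in electronic energy above the complex of the two partners in the gas phase comes to 6.1 kcal/mol at B3LYP-D3(BJ)/def2-SVP, 6.9 kcal/mol at B3LYP/6-31G(d), 4.1 kcal/mol at PBE0-D3(BJ)/def2-TZVP, 9.3 kcal/mol at ωB97X-D/def2-TZVP and 6.2 kcal/mol at ωB97M-V/def2-TZVP.

Does a continuum medium change the picture? Going from the gas phase to the SMD (solvation model based on density) continuum model of acetonitrile at B3LYP-D3(BJ)/def2-SVP, in electronic energy, moves the barrier, counted from the separated molecules, by 0.3 kcal/mol, which counts as about the same. For the other medium, going from the gas phase to the SMD (solvation model based on density) continuum model of toluene at B3LYP-D3(BJ)/def2-SVP, in electronic energy, moves the barrier, counted from the separated molecules, by 0.8 kcal/mol, which counts as about the same.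

Where does the step end? The ring closes with a -28.0 kcal/mol reaction energy in electronic energy between the minima at the two ends of the path at ωB97M-V/def2-TZVP//B3LYP-D3(BJ)/def2-SVP in the gas phase.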